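How does a ring carbon let go of the nitrogen it carries and end up bonded to the terminal carbon of that same group?

Good question. Let us start at the reactant end of the path and take our time over the drawing. The reaction as drawn is `Fc1cccc(-c2cccc[c:1]2[N+:5]#[C-:3])c1>>Fc1cccc(-c2cccc[c:1]2[C:3]#[N:5])c1`. On the left, the ring carbon C1 carries N5, and N5 is triple-bonded to the terminal carbon C3. N5 bears a formal positive charge and C3 a formal negative one. The neighbouring position of that ring holds a second benzene ring, and this second ring carries a fluorine. On the right, C1 carries C3, C3 is triple-bonded to N5, and neither atom bears a formal charge. C1 is the same atom on both sides; what differs is its partner. Seen from the ring, N5 and C3 have traded places.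

As drawn, from left to right, this step is a rearrangement of an isocyanide to a nitrile.

Two bonds are at stake: C1-C3 forms and C1-N5 breaks. Every other bond is drawn the same on both sides of the arrow. Three things are open, then. Where on the path does the transition state lie? How high is the barrier? And do C1-C3 and C1-N5 change together or one after the other?

To follow the atoms, we need a convention for the energies and a measure for the bonds. Throughout, the level is B3LYP-D3(BJ)/def2-SVP in the gas phase and the energies are given in electronic energy, unless something else is named; a barrier is counted from the minimum at the reactant end of the path. Bond orders are Wiberg bond orders in the IAO basis.

The atoms to watch are C1, C3 and N5. At each stop, keep your eye on both labels and read a length in ångström and, in brackets, a bond order. Our stop on the climb is this one: at 25% of the stretch of the path in which the bonds change the electronic energy at B3LYP-D3(BJ)/def2-SVP in the gas phase is 31.6 kcal/mol above the minimum at the reactant end of the path, with C1-C3 at 2.03 Å (bond order 0.19), C1-N5 at 1.49 Å (0.86).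

Now for the question of where the transition state lies. In the calculation, the transition state comes at 63% of the stretch of the path in which the bonds change, and judged by how far the bond changes have come, the transition state is late. Look again at the same three atoms at that point.

At 63% of the stretch of the path in which the bonds change the electronic energy at B3LYP-D3(BJ)/def2-SVP in the gas phase is 42.2 kcal/mol above the minimum at the reactant end of the path, with C1-C3 at 1.64 Å (bond order 0.69), C1-N5 at 1.79 Å (0.45). The point at 63% of that stretch is not the path's end: its energy stands 61.6 kcal/mol above the minimum at the product end of the path. The calculation gives a reaction energy in electronic energy between the minima at the two ends of the path at B3LYP-D3(BJ)/def2-SVP in the gas phase that comes to -19.4 kcal/mol.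

How high is the barrier, then? The climb comes out as a barrier of 42.2 kcal/mol in electronic energy above the minimum at the reactant end of the path at B3LYP-D3(BJ)/def2-SVP in the gas phase. Beside it stands a barrier of 37.2 kcal/mol in electronic energy above the minimum at the reactant end of the path at ωB97M-V/def2-TZVP//B3LYP-D3(BJ)/def2-SVP in the gas phase.

Does the path break up into separate stages? The path runs in one stage.

That leaves your two bonds, and the last of our three questions: do they change together or one after the other? C1-C3 reaches half of its change at 53% of the stretch of the path in which the bonds change, and C1-N5 reaches half of its change at 57% of that stretch.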